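Which bonds have to be made and which broken, and between which labelled atoms? Read them off the reaction as drawn: `C[CH:9]=[N+:2]=[N-:6].CS(=O)(=O)/[N:4]=[CH:7]/C>>CS(=O)(=O)[N:4]1[N:6]=[N:2][C@H:9](C)[C@@H:7]1C`. The step drawn here, read from left to right, is a 1,3-dipolar cycloaddition of a diazo compound to an imine.

Take the left side. What is the diazo compound? Its carbon, C9, carries one methyl group and one hydrogen and stands at the head of a chain of three atoms: C9, N2, N6. C9 is double-bonded to N2, and N2 is double-bonded to N6. N2 carries a formal positive charge, and N6, the end of the chain, carries a formal negative charge. And the imine? Its carbon, C7, also carries one methyl group and one hydrogen, and it is double-bonded to N4. N4 carries a methanesulfonyl group: a sulfur atom bearing two oxygens and a methyl group.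

So what do you have to make? Two bonds. C9-C7 forms between the two carbons, and N6-N4 forms between the end of the diazo chain and the imine nitrogen. No bond here breaks outright. C9-N2 drops to a single bond, and C7-N4 drops to a single bond. What about N2 and N6? You find them drawn with a double bond on both sides of the arrow.

What is new on the right? A ring of five atoms closes, running through N4, N6, N2, C9 and C7, and the formal charges are gone. C9 and C7 are now drawn as stereocentres, each bearing its methyl group and its hydrogen, and N4 is a ring nitrogen bearing the methanesulfonyl group.

In this class two molecules meet at the saddle point; level, geometries and harmonic frequencies: B3LYP-D3(BJ)/def2-SVP, gas phase; both barriers count from the separated molecules. The energy that vibrations keep at absolute zero, the zero-point energy, differs between starting point and saddle point: that difference is added. 2.8 kcal/mol in electronic energy, 4.8 kcal/mol with zero-point energy: a correction of +2.0 kcal/mol. 54 reactions of the class are counted: their median correction is +1.7 kcal/mol, and four of five run from +1.2 kcal/mol to +2.1 kcal/mol. Adding 1.7 kcal/mol to the electronic barrier of each of these reactions gave the one with zero-point energy to within 0.5 kcal/mol in at least four cases in five: the margin to keep. This reaction's own sum, 4.5 kcal/mol, misses the computed 4.8 kcal/mol by 0.3 kcal/mol: inside the margin.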